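`COC[C:5](=[O:1])[N:6](C)[Si:2](C)(C)C>>COC/[C:5]([O:1][Si:2](C)(C)C)=[N:6]\C`

`C[N:6]([CH:5]=[O:1])[Si:2](C)(C)C>>C/[N:6]=[CH:5]/[O:1][Si:2](C)(C)C`

The two reactions drawn here belong to one class: read from left to right, each is a 1,3-shift of a silyl group from nitrogen to oxygen.

One substituent on C5 separates the two structures: the methoxymethyl member carries a methoxymethyl group there, the hydrogen member a hydrogen atom. The rest of the drawing is shared. Each reactant is an amide, with C5 as the carbonyl carbon, double-bonded to O1 and single-bonded to N6. N6 holds a methyl group and a trimethylsilyl group, attached through Si2. Note for later: the methoxymethyl member is a methoxyacetamide, the hydrogen member a formamide.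

The bond changes are the same in both reactions. Si2-O1 forms and Si2-N6 breaks. C5-O1 drops to a single bond. N6-C5 rises to a double bond. The changed group stands directly on C5, the atom bonded to both O1 and N6. That puts it next to the two atoms where silicon's bonds are made and broken, and on the carbon shared by the two bonds that change between single and double. C5 keeps all its neighbours. Each product is a silyl imidate: the trimethylsilyl group sits on O1, N6 keeps its methyl group and is double-bonded to C5, and C5 still carries the methoxymethyl group or the hydrogen atom.

Both kinds of energy rest on the geometries computed at B3LYP-D3(BJ)/def2-SVP, and the harmonic frequencies are computed there too; both members' barriers are counted from the reactant at its lowest located minimum; every barrier below is computed at B3LYP-D3(BJ)/def2-SVP in the gas phase; a gap is called only where it is larger than 1.0 kcal/mol; to get the zero-point-corrected energy, the harmonic vibrations' zero-point energy is added to the electronic energy.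

In electronic energy one finds a barrier of 17.9 kcal/mol for the methoxymethyl member and of 21.4 kcal/mol for the hydrogen member, a gap of 3.5 kcal/mol with the methoxymethyl member as the lower.

In the zero-point-corrected energy, the methoxymethyl member has a barrier of 17.2 kcal/mol and the hydrogen member one of 20.8 kcal/mol; the methoxymethyl member's is the lower by 3.6 kcal/mol.

The methoxymethyl member's barrier moves by -0.7 kcal/mol from electronic energy to the zero-point-corrected energy, the hydrogen member's by -0.6 kcal/mol; the gap, the hydrogen member's barrier less the methoxymethyl member's, goes from +3.5 kcal/mol to +3.6 kcal/mol: a move of 0.1 kcal/mol.

With 244 pairs of 171 reactions of this class counted, barriers move by 0.5 kcal/mol in the median, gaps by 0.2 kcal/mol, each taken without its sign; in eight of ten pairs the gap moves by 0.3 kcal/mol at most; among the 162 pairs with a called gap in electronic energy the order is the same in the zero-point-corrected energy for 151, the other way round for none and too close to call for 11; the count takes in this pair too.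

With a further pair of the class in view, the gap in electronic energy carries over to the zero-point-corrected energy as it is, within 0.3 kcal/mol in eight cases of ten; the barriers themselves move at least twice as far: 0.5 kcal/mol in the median against 0.2 kcal/mol; the 0.3 kcal/mol comes from the spread of the gaps' moves and says nothing of the error of the harmonic treatment.

Worked on this pair: a move of 0.1 kcal/mol, within the allowance of 0.3 kcal/mol; the methoxymethyl member has the lower barrier in electronic energy and in the zero-point-corrected energy alike: the order holds.

How often such an estimate holds was counted on some computed cases of the class; for further cases it may hold less often.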